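The question: which bonds change in `COC[N:3]([C:8](C)=[O:6])[Si:2](C)(C)C>>COC/[N:3]=[C:8](\C)[O:6][Si:2](C)(C)C`, and how high is the barrier of this step?

As drawn, N3 carries three groups: the methoxymethyl group, the trimethylsilyl group through Si2, and the acetyl group through C8. C8 bears a methyl group and the doubly bonded O6, so O6 is linked to N3 through C8 alone. Si2 bears three methyl groups and has N3 as its fourth neighbour. Neither side of the reaction carries a formal charge, and both sides hold the same atoms, so the step is an isomerisation. The product `COC/[N:3]=[C:8](\C)[O:6][Si:2](C)(C)C` has Si2 on O6, and N3 has two neighbours: the methylene carbon of the methoxymethyl group and C8, to which it is doubly bonded.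

The answer comes from taking the reacting atoms one at a time. Silicon stays tetravalent: Si2-N3 breaks and Si2-O6 forms, so the trimethylsilyl group passes intact from nitrogen to oxygen. Nitrogen stays trivalent: its bond to silicon is replaced by a second bond to C8, so N3-C8 rises to a double bond. Oxygen stays divalent: its second bond to C8 is replaced by the bond to silicon, so C8-O6 drops to a single bond. The methoxymethyl group, the methyl group on C8 and the three methyl groups on Si2 keep their bonds as drawn. The reaction is one step, with one saddle point between the two structures. What remains is the height of that saddle point.

Each number in a solvent rests on single points at the gas-phase geometries, in electronic energy at B3LYP-D3(BJ)/def2-SVP, and is set against the gas phase; the barrier is counted from the minimum at the reactant end of the path; up to 0.5 kcal/mol counts as about the same. The calculation gives this transfer of silicon a barrier of 19.4 kcal/mol in the gas phase. The conductor-like model raises the barrier by 1.3 kcal/mol in acetonitrile and raises it by 0.6 kcal/mol in toluene. SMD raises the barrier by 0.5 kcal/mol in acetonitrile and leaves it unchanged to the tenth of a kcal/mol in toluene: both count as about the same as in the gas phase. Between the conductor-like model and SMD the barrier differs most for acetonitrile: by 0.8 kcal/mol, SMD's being the lower. By charge is meant the IAO charge. The labelled atoms are the silicon Si2, the nitrogen N3, the acetyl carbon C8 and the oxygen O6; Si2-O6 forms, Si2-N3 breaks, N3-C8 rises to a double bond and C8-O6 drops to a single bond. The labelled atoms bear about as much charge, whatever its sign, at the transition state as at the reactant end of the path. Take 100 steps computed alike whose labelled atoms bear about as much charge, signs aside, at the transition state: acetonitrile in the conductor-like model lowers the barrier in 51 of them, leaves it about the same in 33 and raises it in 16; this step is among the 16 with the higher barrier; in SMD acetonitrile leaves this step's barrier about the same.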